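Before any number, look at what is drawn. The propanoyl member is `CCC(=O)/[CH:5]=[S+:6]/[O-:9].CS[CH:1]=[CH2:7]>>CCC(=O)[C@@H:5]1[S:6][O:9][C@H:1](SC)[CH2:7]1`. The ethoxycarbonyl member has the same alkene, `[CH2:7]=[CH:1]SC`, and its other reactant is `CCOC(=O)/[CH:5]=[S+:6]/[O-:9]`. Only the group on C5 differs. Both groups attach to C5 through a carbonyl carbon; the ethoxycarbonyl group has an oxygen between that carbon and its ethyl group, and the propanoyl group has none. C5 gains a bond: C5-C7 forms. The changed group therefore stands directly on a reacting atom. O9-C1 forms at the carbon that bears the methylthio group, and a ring of five atoms closes with S6 in it.

A sceptic wants three things settled. Does this swap touch the barrier at all? Does it touch both new bonds, or one of them? And does it alter where the step ends?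

The convention comes along with the energies: energies are given in electronic energy at ωB97M-V/def2-TZVP//B3LYP-D3(BJ)/def2-SVP in the gas phase and a barrier is counted from the separated molecules, unless something else is named. For this pair of molecules, from the ethoxycarbonyl member to the propanoyl member the barrier in electronic energy above the separated molecules at ωB97M-V/def2-TZVP//B3LYP-D3(BJ)/def2-SVP in the gas phase goes up by 1.4 kcal/mol, from 9.3 kcal/mol to 10.7 kcal/mol.

Next, where on the path does each saddle point stand? The terms need fixing for that question: by bond order is meant the Wiberg bond order in the IAO basis, by charge the IAO charge, at B3LYP-D3(BJ)/def2-SVP. In the calculation, the transition state is early in both members.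

The changed group stands on C5. The bond to ask about next is C5-C7. Is its distance touched, and what of the charges on the atoms around it? The two members are about the same in the C5-C7 distance, the charge on C5, the charge on O9 and the charge on C7, all at the transition state.

That leaves O9-C1, the bond at the other end of the dipole. How long is it in each member? O9-C1 at the transition state of the propanoyl member, 2.71 Å, is shorter than that bond at the transition state of the ethoxycarbonyl member, 2.88 Å. And what charge does C1, the carbon at that end of the alkene, carry? The charge on C1 at the transition state of the ethoxycarbonyl member, -0.29 e, is more negative than that at the transition state of the propanoyl member, -0.26 e.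

Which of the two new bonds has come further in each member? At the transition state of the propanoyl member, C5-C7 is further along than O9-C1, and C5-C7 is further along than O9-C1 at the transition state of the ethoxycarbonyl member.

Where does the step end? The reaction energy in electronic energy between the separate, relaxed molecules of the two sides at ωB97M-V/def2-TZVP//B3LYP-D3(BJ)/def2-SVP in the gas phase for the ethoxycarbonyl member, -39.6 kcal/mol, and that for the propanoyl member, -38.8 kcal/mol, are about the same.

One more pair of barriers remains to be seen: the barrier in electronic energy above the separated molecules at B3LYP-D3(BJ)/def2-SVP in the gas phase for the ethoxycarbonyl member, -1.9 kcal/mol, is lower than that for the propanoyl member, -0.4 kcal/mol.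

Does the O9-C1 distance at the transition state go along with the barrier here?

In this pair the lower barrier in electronic energy above the separated molecules at ωB97M-V/def2-TZVP//B3LYP-D3(BJ)/def2-SVP in the gas phase goes with the longer O9-C1 distance at the transition state.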